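The question is this: for the step `Br/[CH:1]=[CH:4]/[CH:9]=[CH2:3].O=C/[CH:7]=[CH:6]/c1ccco1>>O=C[C@H:7]1[C@H:1](Br)[CH:4]=[CH:9][CH2:3][C@@H:6]1c1ccco1`, how high is the barrier, how long are the two forming bonds at the transition state, and where on the path does that transition state lie?

The forecaster could see the structures, the bonds that change, the level and the medium, and it could see no number of the calculation. The step drawn here, read from left to right, is a Diels-Alder reaction. Partner A is `[CH2:3]=[CH:9]/[CH:4]=[CH:1]/Br`, which bears C1, C3, C4 and C9, and partner B is `O=C/[CH:7]=[CH:6]/c1ccco1`, which bears C6 and C7. The drawing settles the connectivity. C3-C6 and C1-C7 are the two new bonds, C4-C1, C3-C9 and C6-C7 each drop to a single bond, and C9-C4 rises to a double bond. The product is a six-membered ring with the bromine on C1, the formyl group on C7 and the furyl group on C6.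

The forecaster reasoned that the aldehyde group would pull density out of partner B and leave C6 as its most electron-poor carbon. It reasoned that the bromine would act as a weak donor through its lone pairs. It expected C3 to carry the larger share of the reactive density of partner A. From that pairing the forecaster inferred that C3-C6 should be the shorter of the two forming bonds at the saddle point. Both bonds should still be long at that point. The forecaster concluded that the transition state should lie early on the way to the ring product. For the height of the barrier, it reasoned that two molecules becoming one should cost a great deal of translational and rotational freedom. The free-energy barrier should therefore stand above the electronic one. The forecaster judged that partner B should be stabilised by its furyl conjugation and that partner A should be mildly deactivated, and it guessed its barrier from that.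

Now the calculation. The optimised saddle point carries a single imaginary frequency of 471i cm-1, and along the path the bonds change in one stage. Take the new bond C3-C6. The optimised structure has C3-C6 measuring 2.10 Å at the transition state; the forecast of 2.15 Å for C3-C6 was 0.05 Å too long, which counts as a hit. The other new bond is C1-C7. Here the same structure has C1-C7 measuring 2.33 Å; the forecast of 2.45 Å for C1-C7 was 0.12 Å too long, which counts as a hit. The finished ring has C3-C6 measuring 1.54 Å at the product end of the path and C1-C7 measuring 1.53 Å.

Next comes the question of how far the bonds have changed, and by bond order is meant the Wiberg bond order in the IAO basis, by charge the IAO charge, at B3LYP-D3(BJ)/def2-SVP. The saddle point has C3-C6 with a bond order of 0.43 at the transition state and C1-C7 with a bond order of 0.32. Along the four-carbon chain of partner A it shows C3-C9 with a bond order of 1.42, C4-C1 with a bond order of 1.47 and C9-C4 with a bond order of 1.41. Partner B has C6-C7 with a bond order of 1.33. C3-C6 has covered 44% of the way to its product bond order, and C1-C7 has covered 33% of the way to its product bond order. On average the two forming bonds stand at 38% of their change in bond order. The blind forecast that the transition state would be early holds: the saddle point is early.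

Energies enter at this point, and unless something else is named, an energy here is a free energy (low modes after Grimme, 1 M) at ωB97M-V/def2-TZVP on geometries from B3LYP-D3(BJ)/def2-SVP in the gas phase and a barrier is counted from the separated molecules. Reaching the saddle geometry has a price for each molecule: the electronic distortion energy of partner A at B3LYP-D3(BJ)/def2-SVP in the gas phase, 21.8 kcal/mol, is larger than that of partner B, 12.6 kcal/mol. Against that price stands an electronic interaction energy of -21.4 kcal/mol between the two distorted partners at the transition state at B3LYP-D3(BJ)/def2-SVP in the gas phase. Across the whole step the calculation has a reaction energy of -23.0 kcal/mol between the separate, relaxed molecules of the two sides, in free energy (low modes after Grimme, 1 M) at ωB97M-V/def2-TZVP//B3LYP-D3(BJ)/def2-SVP in the gas phase. For the climb itself, the electronic energy comes to a 12.9 kcal/mol barrier above the separated molecules, in electronic energy at B3LYP-D3(BJ)/def2-SVP in the gas phase. The barrier in free energy (low modes after Grimme, 1 M) above the separated molecules in the gas phase, always with the saddle point and the minima on both sides as optimised at B3LYP-D3(BJ)/def2-SVP, comes to 27.2 kcal/mol at B3LYP-D3(BJ)/def2-SVP, 28.8 kcal/mol at M06-2X/6-31G(d), 32.9 kcal/mol at M06-2X/def2-TZVP, 29.0 kcal/mol at PBE0-D3(BJ)/def2-TZVP and 33.0 kcal/mol at ωB97M-V/def2-TZVP. The blind forecast of 30.0 kcal/mol for the barrier in free energy (low modes after Grimme, 1 M) above the separated molecules at ωB97M-V/def2-TZVP//B3LYP-D3(BJ)/def2-SVP in the gas phase was 3.0 kcal/mol too low.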